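The opening thought on seeing `F[C:9]([CH:3]=[CH2:5])=[CH2:6].CNC(=O)[CH:4]=[CH2:2]>>CNC(=O)[C@H:4]1[CH2:5][CH:3]=[C:9](F)[CH2:6][CH2:2]1` is of a new ring: C5-C4 and C6-C2 form, and six carbons close into one ring. As drawn, from left to right, this step is a Diels-Alder reaction. Partner A is `[CH2:5]=[CH:3][C:9](=[CH2:6])F`, which bears C3, C5, C6 and C9, and partner B is `[CH2:2]=[CH:4]C(=O)NC`, which bears C2 and C4. Reading the drawing atom by atom, fluorine sits on C9, an inner carbon of partner A, and C6 is the methylene end next to it, while C5 is the other end. Partner B carries the methylcarbamoyl group on C4, and C2 is its bare methylene end. In the product the ring double bond lies between C3 and C9, with the fluorine on C9 and the methylcarbamoyl group on C4.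

From these structures alone, the forecaster reasoned that the amide on C4 would draw electron density away from the alkene. It reasoned that C2 would then be the more electrophilic end of partner B. The forecaster thought that fluorine on C9 would act as a mild donor through its lone pairs toward C6. It concluded that C6 should be the more nucleophilic end of partner A. C6 and C2 would then be the best-suited pair of atoms, and the forecaster expected the bond between them to be the shorter one at the transition state. C5-C4 should be the longer of the two, since it would join the carbon bearing the carbonyl to the less activated end of partner A. The forecaster assumed that fluorine would be only a weak donor and the amide only a moderate acceptor, so the two lengths should differ moderately. The forecaster judged that the carbonyl would stay conjugated with the reacting double bond and keep that alkene activated. It expected a barrier typical of an activated step without strong polarization. The forecaster argued that a strongly exothermic step should have an early transition state, and it reasoned that both forming bonds would still be long there compared with their final lengths.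

Now to the computed structures, beginning with the two bonds that must form. The optimised structures have C6-C2 at 1.53 Å at the product end of the path and C6-C2 at 2.10 Å at the transition state. The forecast of 2.12 Å for C6-C2 was 0.02 Å too long, which counts as a hit. The other new bond joins the carbon carrying the methylcarbamoyl group to C5. Here the calculation has C5-C4 at 1.54 Å at the product end of the path and C5-C4 at 2.44 Å at the transition state. The forecast of 2.38 Å for C5-C4 was 0.06 Å too short, which counts as a hit. Set side by side, C6-C2 at the transition state, 2.10 Å, is shorter than C5-C4, 2.44 Å.

Distances are one measure of progress, and bond orders are another. By bond order is meant the Wiberg bond order in the IAO basis, by charge the IAO charge, at B3LYP-D3(BJ)/def2-SVP. The two new bonds show a bond order of 0.28 for C5-C4 at the transition state and a bond order of 0.44 for C6-C2. C5-C4 stands at 28% of its change in bond order, and C6-C2 stands at 43% of its change in bond order. C6-C2 is further along than C5-C4 at the transition state. On average the two forming bonds stand at 35% of their change in bond order at the transition state, and the same structure has a synchronicity of 0.78 at the transition state. Partner A carries a bond order of 1.58 for C5-C3 at the transition state, a bond order of 1.43 for C9-C6 and a bond order of 1.31 for C3-C9. Partner B carries a bond order of 1.48 for C4-C2. Charge moves between the two molecules as well: partner A has given up 0.07 e of charge at the transition state, and partner B has taken up 0.07 e of charge at the transition state. The path has a single stage. Where on that path does the transition state stand? The blind forecast that the transition state would be early holds: the transition state is early.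

That leaves the energy side of the step. Energies are given in enthalpy at ωB97X-D/def2-TZVP//B3LYP-D3(BJ)/def2-SVP in the gas phase, unless something else is named, and a barrier is counted from the separated molecules. The separate molecules come first, with their orbitals. Partner A has the HOMO of partner A at -6.6 eV at B3LYP-D3(BJ)/def2-SVP and the LUMO of partner A at -1.3 eV at B3LYP-D3(BJ)/def2-SVP. Partner B has the HOMO of partner B at -6.9 eV at B3LYP-D3(BJ)/def2-SVP and the LUMO of partner B at -1.0 eV at B3LYP-D3(BJ)/def2-SVP. The gap from the HOMO of partner A to the LUMO of partner B at B3LYP-D3(BJ)/def2-SVP, 5.6 eV, and the gap from the HOMO of partner B to the LUMO of partner A at B3LYP-D3(BJ)/def2-SVP, 5.6 eV, are about the same. For the whole step the calculation sets a reaction energy of -43.4 kcal/mol in enthalpy between the separate, relaxed molecules of the two sides at ωB97X-D/def2-TZVP//B3LYP-D3(BJ)/def2-SVP in the gas phase. The climb to the transition state comes out as a barrier of 19.2 kcal/mol in enthalpy above the separated molecules at ωB97X-D/def2-TZVP//B3LYP-D3(BJ)/def2-SVP in the gas phase. The blind forecast of 19.5 kcal/mol for the barrier in enthalpy above the separated molecules at ωB97X-D/def2-TZVP//B3LYP-D3(BJ)/def2-SVP in the gas phase was 0.3 kcal/mol too high, which counts as a hit.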